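The forecaster thought first of a cyclic fragmentation that would split one molecule into three. I retell its reasoning before I open any number.

I read the structures myself. The reactant is `C=[CH:2][N:5](C)[C:3](=O)[CH:4]=[CH2:9]`. The products are `C[N:5]=[C:3]=O`, `C=[CH2:2]` and `[CH:9]#[CH:4]`. One bond forms and three bonds break. C2-H9 forms. C9-H9 breaks. C3-C4 breaks. N5-C2 breaks. The reacting atoms H9, C2, N5, C3, C4 and C9 form a ring of six atoms at the transition state. That much is plain from the drawing.

Now the forecaster's case. The forecaster reasoned that a vinylic hydrogen is bound strongly and is poorly polarised. It reasoned that H9 would therefore have to be well detached from C9 before the new bond to C2 could compensate. The forecaster mistakenly argued that the nitrogen lone pair should push out the vinyl group at C2 (that lone pair can push a group off a neighbouring atom, but not off the nitrogen itself), and it expected N5-C2 to be stretched past the point of being half broken. The forecaster judged that strong bonds would be given up for one bond to hydrogen and two weak pi bonds. It expected part of the cost of the triple bond to be paid at the saddle point. The forecaster concluded that the transition state should resemble the products, and it expected a high barrier.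

I turn to the calculation, geometry before energy. The saddle point shows 1.17 Å for C2-H9 and 1.45 Å for C9-H9 and 1.71 Å for C3-C4 and 2.37 Å for N5-C2 at the transition state. I need a convention for what follows: bond orders are Wiberg bond orders in the IAO basis and charges are IAO charges, at B3LYP-D3(BJ)/def2-SVP on the data set's geometries. On the hydrogen and its two carbons: C2-H9 stands at 70% of its change in bond order at the transition state, and C9-H9 stands at 71% of its change in bond order. On the bond from nitrogen to the vinyl carbon: N5-C2 stands at 83% of its change in bond order. On the bond from the carbonyl carbon: C3-C4 stands at 34% of its change in bond order. I set these two side by side: at the transition state, N5-C2 is further along than C3-C4. Across the set, the four forming and breaking bonds have made 64% of their change in bond order on average at the transition state. The calculation also gives a synchronicity of 0.84 at the transition state.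

The remaining pair in the ring comes next. The calculation gives a C4-C9 bond order of 2.23 at the transition state and an N5-C3 bond order of 1.58.

Now I need energies. The convention comes once: unless something else is named, an energy here is an electronic energy at B3LYP-D3/TZVP in the gas phase, and a barrier is counted from the reactant as the data set optimised it on its own. Bond orders and charges are ours, at B3LYP-D3(BJ)/def2-SVP on the geometries of the RGD1 data set; the energies are that set's own, at B3LYP-D3/TZVP; the set assigned the saddle point to this reaction with a trained classifier, and it reports no path followed from it at a DFT level. The calculation gives a barrier in electronic energy at B3LYP-D3/TZVP in the gas phase (above the reactant as the data set optimised it on its own) that comes to 116.4 kcal/mol. For the two sides it gives a reaction energy of 52.9 kcal/mol in electronic energy at B3LYP-D3/TZVP in the gas phase (between the molecules of the two sides, each as the data set optimised it on its own). The way back has a 63.5 kcal/mol reverse barrier in electronic energy at B3LYP-D3/TZVP in the gas phase (above the separate products, each as the data set optimised it on its own).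

I go through the verdicts one by one. On the look of the transition state: the blind forecast that the transition state would be late holds: the transition state is late. On the hydrogen leaving its carbon: the blind forecast of 1.38 Å for C9-H9 at the transition state was 0.07 Å too short, which counts as a hit. On the nitrogen and the vinyl carbon: the forecast of 1.98 Å for N5-C2 was 0.39 Å too short. On the height of the barrier: the blind forecast of 68.0 kcal/mol for the barrier in electronic energy at B3LYP-D3/TZVP in the gas phase (above the reactant as the data set optimised it on its own) was 48.4 kcal/mol too low.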